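The forecaster thought of an acyl migration on seeing the structures. Reading them myself: in `N[C:5](=O)[NH:6]/[C:2](N)=[N:4]/O` the carbamoyl carbon C5 hangs on N6, and N6 is joined to C2. C2 also carries an amino group and is double-bonded to N4, the nitrogen with the hydroxyl group. In `[H]/[N:6]=[C:2](\N)[N:4](O)[C:5](N)=O` the carbamoyl group stands on N4. So C5-N4 forms and N6-C5 breaks. N6-C2 rises to a double bond and C2-N4 drops to a single bond. C2 links N6 and N4, so the reacting atoms N6, C2, N4 and C5 close a ring of four.

Now the reasoning toward the guesses. The forecaster reasoned that C5 would have to keep contact with both nitrogens while it moves. It pictured C5 as roughly tetrahedral in the small ring, and it thought the two nitrogens would share the lost and the gained bond. The forecaster argued that such a shift should be costly without an outside proton relay, because the ring would be small and the two partial bonds would meet at an acute angle at C5. The forecaster held that the lone pair of N4 could attack the carbonyl carbon, and that N6 could take up the electrons set free. It expected an addition and elimination in one go, so its barrier guess should stay below what a full dissociation would cost. For the geometry the forecaster expected both partial bonds to be long and close to equal, with the breaking one guessed the longer of the two. The forecaster judged that this near symmetry should put the transition state in the middle of the path.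

On to the calculation, geometry to begin with. At the saddle point the calculation gives C5-N4 at 1.79 Å and N6-C5 at 1.60 Å at the transition state. For reference, the path starts with an N6-C5 distance of 1.38 Å at the reactant end of the path and finishes with a C5-N4 distance of 1.41 Å at the product end of the path. A note on terms: by bond order is meant the Wiberg bond order in the IAO basis, by charge the IAO charge. The calculation gives a bond order of 0.51 for C5-N4 at the transition state and a bond order of 0.70 for N6-C5. As a gauge of position, on average the two forming and breaking bonds stand at 43% of their change in bond order. The two ring bonds through C2 come out with a bond order of 1.38 for N6-C2 and a bond order of 1.24 for C2-N4.

Then the energy. Convention for these notes: what follows is electronic energy at B3LYP-D3(BJ)/def2-SVP in the gas phase wherever nothing else is named, with each barrier counted from the minimum at the reactant end of the path. The calculation gives a barrier of 48.9 kcal/mol in electronic energy above the minimum at the reactant end of the path at B3LYP-D3(BJ)/def2-SVP in the gas phase. The two ends of the path are separated by a reaction energy of 2.2 kcal/mol in electronic energy between the minima at the two ends of the path at B3LYP-D3(BJ)/def2-SVP in the gas phase.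

Verdicts, item by item. On the new bond: the blind forecast of 1.82 Å for C5-N4 at the transition state came out 0.03 Å too long, which counts as a hit. On the old bond: the forecast of 1.90 Å for N6-C5 came out 0.30 Å too long. On the place along the path: the blind forecast that the transition state would be central holds: the transition state is central. On the height: the blind forecast of 38.0 kcal/mol for the barrier in electronic energy above the minimum at the reactant end of the path at B3LYP-D3(BJ)/def2-SVP in the gas phase came out 10.9 kcal/mol too low.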